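`CN[C:7](=O)[CH2:4][CH:3](N)[C:1](=O)O`

To find the bonds that have to be made and broken among C1, C3, C4 and C7, start from the reaction as drawn: `CN[C:7](=O)[CH2:4][CH:3](N)[C:1](=O)O>>N[CH:3]=[CH2:4].CN[C:7](=O)[C:1](=O)O`. By its class are meant the steps of two public data sets, computed anew, that share its pattern of bonds formed, broken and changed in order between the same elements. The new bond is C1-C7, which forms between the two end carbons of the reactant's chain. C3-C1 and C4-C7 break. The reactant is one neutral molecule, an amino acid with a chain of four carbons. C1 is the carbon of the carboxylic acid group. C3, its neighbour, carries the free amino group and one hydrogen. C4 is a methylene, and C7 is the carbonyl carbon of a methyl amide at the other end of the chain. All the bonds that change are carbon-carbon bonds. The acid group keeps its two oxygens on C1, the amide keeps its oxygen and its nitrogen on C7, and the amino nitrogen stays on C3. Every hydrogen stays on the atom that holds it in the reactant. At the saddle point the reacting atoms form a ring of four atoms. One molecule enters the step and two leave it. C3-C4 rises to a double bond, which gives aminoethene, with the amino group on C3 and a methylene end at C4. The new C1-C7 bond gives the second product, a molecule with a two-carbon chain in which the acid carbon and the amide carbon are bonded directly to each other. Barriers from the minimum at the reactant end of the path, in electronic energy, in the gas phase, on geometries optimised at B3LYP-D3(BJ)/def2-SVP. 78.4 kcal/mol at B3LYP/def2-SVP, 77.8 kcal/mol at B3LYP-D3(BJ)/def2-SVP: this step's barrier moves by -0.6 kcal/mol between the two. For that change the class's median is -0.5 kcal/mol over 413 steps computed alike; eight of ten lie between -1.3 kcal/mol and +0.1 kcal/mol; this step lies inside that span. A small median move, -0.5 kcal/mol: what counts on a next step of this class computed alike is the allowance, 0.8 kcal/mol around the barrier at B3LYP/def2-SVP with the median added: it held in eight of ten or more of these steps. For this step the sum is 77.9 kcal/mol and the barrier at B3LYP-D3(BJ)/def2-SVP 77.8 kcal/mol: 0.1 kcal/mol apart, within the allowance; with nothing added the two barriers lie 0.6 kcal/mol apart; this step is itself among the 413 steps counted.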